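`Fc1ccccc1[C:9]#[N+:5][O-:3].CS[CH:2]=[CH2:4]`

Student: When the nitrile oxide adds to the vinyl sulfide, how does the new ring close, and where along the way does the energy peak?

Tutor: Begin with the ring of atoms in which the bonds change. There are five of them: C9, N5 and O3 from the nitrile oxide `Fc1ccccc1[C:9]#[N+:5][O-:3]`, and C2 and C4 from the alkene `CS[CH:2]=[CH2:4]`. In the nitrile oxide, C9 carries the fluorophenyl group and is triply bonded to N5, which has a formal positive charge; O3 sits at the end with the formal negative charge. In the alkene, C2 carries the methylthio group and C4 is the methylene end. Now look at the product, `CS[C@H:2]1[O:3][N:5]=[C:9](c2ccccc2F)[CH2:4]1`. C9 is joined to C4, and O3 is joined to C2, so two bonds form and a five-membered heterocycle results. Inside that cycle C4-C2 drops to a single bond. The link between C9 and N5, drawn triple at the start, is drawn double at the end. The formal charges on N5 and O3 are gone.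

That leaves the things the drawings cannot tell us. Where on the path does the transition state lie? How high is it? And do C9-C4 and O3-C2 close together, or one after the other?

To follow the path we need two conventions. For the energies: unless something else is named, an energy here is an electronic energy at B3LYP-D3(BJ)/def2-SVP in the gas phase, and a barrier is counted from the complex of the two partners. For the bonds: the bond orders are of Wiberg's kind, in the IAO basis.

Walk from the reactant end and stop at the top of the profile, watching the two gaps that have to close, one at the carbon end of the nitrile oxide and one at its oxygen end. 29% into the stretch of the path in which the bonds change, the electronic energy at B3LYP-D3(BJ)/def2-SVP in the gas phase stands at 15.2 kcal/mol above the complex of the two partners; C9-C4 is 2.18 Å long (bond order 0.32), O3-C2 is 2.50 Å long (0.17). As for the location of the saddle point, the transition state comes at 29% of the stretch of the path in which the bonds change. For the height of the path the calculation gives a 15.2 kcal/mol barrier in electronic energy above the complex of the two partners at B3LYP-D3(BJ)/def2-SVP in the gas phase. A single-point energy on the same geometries yields an 18.0 kcal/mol barrier in electronic energy above the complex of the two partners at ωB97M-V/def2-TZVP//B3LYP-D3(BJ)/def2-SVP in the gas phase.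

Next, go on past the top to the product end of the stretch and look at the same two contacts again, together with the energy. 97% into the stretch of the path in which the bonds change, the electronic energy at B3LYP-D3(BJ)/def2-SVP in the gas phase stands at 26.7 kcal/mol below the complex of the two partners; C9-C4 is 1.54 Å long (bond order 0.97), O3-C2 is 1.61 Å long (0.82). Compare the lengths and bond orders at the two stops for yourself, bond by bond.

Your remaining question was about the sequence of the two closures. As for that sequence, along the path C9-C4 changes before O3-C2.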